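Two paths leave one starting material, and as a synthetic chemist I look at the drawing before anything else. The starting material is a ketone built on a four-membered ring, with a pyridine ring attached to the one saturated ring carbon. Drawn with labels, it is `O=[C:6]1[CH:2]=[CH:5][C@H:8]1c1cccnc1`. C6 carries the carbonyl oxygen, C2 and C5 make up the ring double bond, and C8 holds the pyridine ring and one hydrogen. C6 and C8 are neighbours in the ring.

Opening that ring can end in either of two products. One path is `O=[C:6]1[CH:2]=[CH:5][C@H:8]1c1cccnc1>>O=[C:6]=[CH:2]/[CH:5]=[CH:8]\c1cccnc1`, ending in the Z-alkene. The other is `O=[C:6]1[CH:2]=[CH:5][C@H:8]1c1cccnc1>>O=[C:6]=[CH:2]/[CH:5]=[CH:8]/c1cccnc1`, ending in the E-alkene. Atom by atom, the drawings of the two paths make the same changes. C6-C8 breaks. C6-C2 gains double-bond character, C2-C5 drops to a single bond, and C5-C8 rises to a double bond. In each product C6 has double bonds to oxygen and to C2, a ketene, and the chain runs on through C5 to C8. As drawn, the pyridine ring keeps all its bonds and the carbonyl oxygen stays on C6.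

The difference lies at the C5-C8 double bond. In the Z-alkene the pyridine ring stands on the same side of that bond as C2, and in the E-alkene it stands on the opposite side.

For a chemist holding this ketone, the open questions are plain. How high is the barrier to each product? How do the two products stand in energy against the ketone? And with the same bonds in play, what differs between the two transition states?

To describe how far the ring opening has come, one convention is needed: bond orders are Wiberg bond orders in the IAO basis and charges are IAO charges, at B3LYP-D3(BJ)/def2-SVP. Taking each path from the ketone as far as its saddle point, the transition state is central in both paths.

Now the height of those saddle points. For the energies, unless something else is named, an energy here is an electronic energy at ωB97M-V/def2-TZVP on geometries from B3LYP-D3(BJ)/def2-SVP in the gas phase and a barrier is counted from the reactant at its lowest located minimum. Both paths share one starting structure. Set side by side, going from the Z-alkene path to the E-alkene path lowers the barrier in electronic energy above the reactant at its lowest located minimum at ωB97M-V/def2-TZVP//B3LYP-D3(BJ)/def2-SVP in the gas phase by 5.5 kcal/mol, from 28.9 kcal/mol to 23.4 kcal/mol. For the choice between the two products, the E-alkene path is favoured over the Z-alkene path, of the paths computed.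

Next, the two transition states side by side. Does the C6-C8 bond stretch to a different length on the two paths, and does C8 carry a different charge? The two paths are about the same in the C6-C8 distance and the charge on C8, all at the transition state. The other end of the breaking bond is the carbonyl carbon. There the calculation shows C6 with a charge of 0.41 e at the Z-alkene transition state, next to C6 with a charge of 0.39 e at the E-alkene transition state.

Then the products, two ketenes whose drawings differ at the C5-C8 double bond alone. How do their energies stand against the ketone? The reaction energy in electronic energy between the reactant and the product, each at its lowest located minimum at ωB97M-V/def2-TZVP//B3LYP-D3(BJ)/def2-SVP in the gas phase on the Z-alkene path, -4.7 kcal/mol, is higher than that on the E-alkene path, -6.0 kcal/mol.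

How far does the gap in barriers hang on the method? The geometry calculation has barriers of its own. The barrier in electronic energy above the reactant at its lowest located minimum at B3LYP-D3(BJ)/def2-SVP in the gas phase on the Z-alkene path, 24.6 kcal/mol, is higher than that on the E-alkene path, 18.7 kcal/mol.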